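`C1CC(CC1)(CC[N:8]1C[C@@H](CO)[C@H](n2c3c(cccc3)n(c2=O)CC)CC1)C.C[CH2:5][Br:7]`

The question is how high the barrier is, and how long N8-C5 and C5-Br7 are at the saddle point, for the step `C1CC(CC1)(CC[N:8]1C[C@@H](CO)[C@H](n2c3c(cccc3)n(c2=O)CC)CC1)C.C[CH2:5][Br:7]>>CCn1c(=O)n([C@@H]2CC[N@@+:8](CCC3(C)CCCC3)([CH2:5]C)C[C@H]2CO)c2ccccc21.[Br-:7]`.

On first sight of the structures the forecaster reasoned that two neutral partners would become an ion pair, with N8 attacking C5 from the back and bromide leaving. The forecaster thought that the three alkyl substituents on N8 and the methyl group beside C5 would hinder a collinear approach and raise the barrier. The forecaster argued that bromide should be a good leaving group, and that the alkyl groups should make the amine a strong, polarizable donor. The large substrate should also stabilise the developing dipole, and the polar carbonyl could add a little help. The hydroxyl hydrogen of the hydroxymethyl group might reach the departing bromide and lower the barrier, though some of that contact might exist before reaction. The forecaster judged that these effects would partly offset one another in a single figure for the barrier. The forecaster expected C5-Br7 to be stretched well beyond its normal length at the transition state. N8-C5 should be fairly advanced there, and should stay somewhat longer than in an unhindered case.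

The drawing shows an SN2 attack on an alkyl halide by a tertiary amine.

In the reactants N8 bears three carbon substituents, and C5 bears a bromine and a methyl group. Two bonds change: N8-C5 forms and C5-Br7 breaks. In the products N8 bears four carbon substituents and a positive charge, and bromide stands as an anion.

The neural network potential OrbMol v2 supplied energies and coordinates.

Gas-phase electronic energy is meant, counted from the complex of the two partners, where nothing else is named.

The step comes out with a barrier that comes to 29.1 kcal/mol. The path started from one initial conformer.

The blind forecast of 23.0 kcal/mol for the barrier lay 6.1 kcal/mol too low.

Now the geometry. For comparison, the calculation shows C5-Br7 measuring 1.96 Å at the reactant end and N8-C5 at 1.52 Å at the path's end.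

GFN2-xTB provided charges and Wiberg bond orders.

The computed structure carries an N8-C5 bond order of 0.28 in the transition structure beside a C5-Br7 bond order of 0.59. Around C5 it shows an angle N8-C5-Br7 of 155° in the transition state.

For the new bond, the calculation finds N8-C5 of length 2.11 Å at the transition state.

The guess of 2.08 Å for N8-C5 turned out 0.03 Å too short.

The bond to bromine appears with a C5-Br7 distance of 2.46 Å at the transition state.

The forecast of 2.55 Å for C5-Br7 lay 0.09 Å too long. The potential imitates ωB97M-V with def2-TZVPD.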